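`C[C:4](/[CH:7]=[C:5](/c1ccco1)[CH:8]=[CH2:6])=[C:1]=O`

You start with the one bond that has to be made, C1-C6, and you read it off the reaction as drawn: `C[C:4](/[CH:7]=[C:5](/c1ccco1)[CH:8]=[CH2:6])=[C:1]=O>>C[C:4]1=[CH:7][C:5](c2ccco2)=[CH:8][CH2:6][C:1]1=O`. The step drawn here, read from left to right, is a six-electron ring closure of a dienylketene to a cyclohexa-2,4-dienone. What is the reactant? It is an open chain with a ketene at one end: C1 carries the oxygen by a double bond and is double-bonded to C4. C4 bears a methyl group and is joined to C7, a carbon with one hydrogen, and C7 is double-bonded to C5. C5 bears a furan ring, attached through the ring carbon next to the ring oxygen, and is joined to C8, which is double-bonded to the methylene carbon C6. And what has to break? As drawn, no bond breaks. C1-C4, C7-C5 and C8-C6 each drop to a single bond, while C4-C7 and C5-C8 each rise to a double bond. What is new in the product? You now have a six-membered ring, closed by C1-C6, in which C1 is a ketone carbon bonded to the methylene carbon C6. Electronic energies in the gas phase, barriers from the minimum at the reactant end of the path; both levels on geometries from B3LYP-D3(BJ)/def2-SVP. +1.0 kcal/mol: by so much this step's barrier moves from B3LYP-D3(BJ)/def2-SVP, 6.5 kcal/mol, to B3LYP-D3(BJ)/def2-TZVP, 7.5 kcal/mol. In its class, 62 steps computed alike, the same change comes to +1.0 kcal/mol in the median and to between +0.8 kcal/mol and +1.2 kcal/mol in eight of ten: this step lies inside that span. Take the barrier at B3LYP-D3(BJ)/def2-SVP of a next step computed alike and add the median of its class; the barrier at B3LYP-D3(BJ)/def2-TZVP should lie within 0.2 kcal/mol of that: eight of ten or more of the counted steps lay inside. If nothing is added, this step's barrier at B3LYP-D3(BJ)/def2-SVP is 1.0 kcal/mol off the one at B3LYP-D3(BJ)/def2-TZVP; adding the median gives 7.5 kcal/mol and leaves 0.0 kcal/mol: within the allowance. None of the 62 steps counted is this step.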